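The groups at the reacting atoms can be read directly from the reaction as drawn: `C[N+:3](=[CH2:7])[N-:4]C(=O)C(F)(F)F.C/[CH:8]=[CH:5]\[N+](=O)[O-]>>C[N:3]1[CH2:7][C@@H:8](C)[C@@H:5]([N+](=O)[O-])[N:4]1C(=O)C(F)(F)F`. As drawn, from left to right, this step is a 1,3-dipolar cycloaddition of an azomethine imine to an alkene. In the azomethine imine, N3 is the formally positive nitrogen; it bears a methyl group and is doubly bonded to C7, a methylene end. Its neighbour N4 is the formally negative nitrogen, and its one substituent beyond N3 is a trifluoroacetyl group, attached through the carbonyl carbon, whose adjacent carbon bears three fluorines. The alkene has one hydrogen on each of its two carbons, C8 and C5, and one substituent on each: a methyl group on C8 and a nitro group on C5, attached through its nitrogen. These two substituents are drawn cis across the C8-C5 double bond. The reacting ends of the azomethine imine are C7 and N4, and each meets one carbon of the alkene. C7-C8 forms as a new carbon-carbon bond, and N4-C5 forms as a new carbon-nitrogen bond. C7-N3 drops to a single bond, and C8-C5 drops to a single bond. The formal charges on N3 and N4 are absent from the product, which is drawn as a saturated five-membered ring of N3, C7, C8, C5 and N4. C8 and C5 are stereocentres in that ring, each with its configuration specified in the drawing. Nothing was optimised in a solvent model: the gas-phase geometries are kept, and the energy in such a model is computed on them as they are; a barrier is counted from the separated molecules; barriers are told in electronic energy, at B3LYP-D3(BJ)/def2-SVP. This step's barrier stands at 4.7 kcal/mol in the gas phase and at 6.5 kcal/mol in a conductor-like polarizable continuum model of toluene; that makes a shift of +1.8 kcal/mol. Across the 222 steps counted in this class, this change of medium moves the barrier by +1.6 kcal/mol in the median; +0.8 kcal/mol to +2.6 kcal/mol covers eight of ten steps; this step is one of the counted; it lies within that span. Turning to a further step of this class, the barrier in the conductor-like model of toluene is estimated as the one in the gas phase plus 1.6 kcal/mol, the margin being 1.0 kcal/mol (so far does the span reach from its median); no error of a continuum model is in that margin, only the spread of the shift; at 1.0 kcal/mol the margin is over half of the median's 1.6 kcal/mol: the rule says which way the barrier shifts rather than how far. For the step at hand, 4.7 kcal/mol plus 1.6 kcal/mol gives 6.3 kcal/mol, and the calculation in the conductor-like model of toluene has 6.5 kcal/mol, so that 0.2 kcal/mol lies between the two, inside the margin; had nothing been added, 1.8 kcal/mol would lie between the two. On the same geometries the more reliable ωB97M-V/def2-TZVP gives this step a gas-phase barrier of 12.1 kcal/mol.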